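`C/[C:2](c1c(F)c(F)c(F)c(F)c1F)=[S+:9]\[O-:3].C[C:7]#[C:1]Br>>C[C@@:2]1(c2c(F)c(F)c(F)c(F)c2F)[S:9][O:3][C:7](C)=[C:1]1Br`

`CCC/[C:2](C)=[S+:9]/[O-:3].C[C:7]#[C:1]Br>>CCC[C@@:2]1(C)[S:9][O:3][C:7](C)=[C:1]1Br`

The pair shown is made of two reactions of a single class: from left to right as drawn, a 1,3-dipolar cycloaddition of a sulfine (a thiocarbonyl oxide) to an alkyne each time.

The pentafluorophenyl member and the propyl member share one partner on the left-hand side: the alkyne, whose triple bond C1-C7 carries a bromine atom on C1 and a methyl group on C7. The other partner in each member is a sulfine, a chain of the three atoms C2, S9 and O3, with a double bond C2-S9, a formal positive charge on S9 and a formal negative charge on O3. C2 carries a methyl group in both members. On the right-hand side of each reaction, one molecule stands in place of the two: a five-membered ring of C2, S9, O3, C7 and C1. Two new bonds appear in it. C2-C1 forms between the carbon end of the sulfine and the alkyne carbon with the bromine, and O3-C7 forms between the oxygen end and the alkyne carbon with the methyl group. C2-S9 drops to a single bond. C1-C7 is a double bond in the ring. The formal charges on S9 and O3 are gone. The one group that is changed is the remaining substituent on C2: a pentafluorophenyl ring in the pentafluorophenyl member, an unbranched propyl chain in the propyl member. On both sides of each reaction, this group stands directly on C2, an atom whose bonds change.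

For both members the reaction energy is taken between the separate, relaxed molecules of the two sides, right-hand side less left-hand side; a difference of 1.0 kcal/mol or less is too close to call; above that, the lower reaction energy is the more negative or less positive one; the four reaction energies are electronic energies, computed for the gas phase; the structures of reactants and products were optimised once, at B3LYP-D3(BJ)/def2-SVP, and both levels use them.

For the reaction energy at B3LYP-D3(BJ)/def2-SVP the calculation returns -62.4 kcal/mol for the pentafluorophenyl member and -65.6 kcal/mol for the propyl member; the propyl member's reaction energy is the lower of the two, by 3.2 kcal/mol.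

Taken at ωB97M-V/def2-TZVP, the reaction energy is -53.6 kcal/mol in the pentafluorophenyl member's case and -55.4 kcal/mol in the propyl member's; the propyl member's reaction energy is the lower of the two, by 1.8 kcal/mol.

On paper, the propyl member's reaction forwards and the pentafluorophenyl member's backwards add up to an exchange, whose energy is the propyl member's reaction energy less the pentafluorophenyl member's.

The step from B3LYP-D3(BJ)/def2-SVP to ωB97M-V/def2-TZVP changes the reaction energy of the pentafluorophenyl member by +8.8 kcal/mol and that of the propyl member by +10.2 kcal/mol; the difference between the two changes by 1.4 kcal/mol, from -3.2 kcal/mol to -1.8 kcal/mol.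

For this class the count runs over 566 pairs, which draw on 461 reactions: 0.6 kcal/mol is the median size of a difference's change, 11.6 kcal/mol that of a reaction energy's shift; in eight pairs out of ten the change is 1.8 kcal/mol or less; a lower member can be named at B3LYP-D3(BJ)/def2-SVP in 435 pairs: at ωB97M-V/def2-TZVP the same member is lower in 374, the other in none, and the call is too close in 61; this pair is part of that count.

For one more pair from the class, estimate the difference at ωB97M-V/def2-TZVP by the one at B3LYP-D3(BJ)/def2-SVP; eight times out of ten the two lie within 1.8 kcal/mol; the ranking is kept in 374 of 435 ranked pairs; one reaction energy alone shifts by 11.6 kcal/mol in the median, at least double the 0.6 kcal/mol of a difference; the counts compare one setting with the other and give no verdict on either level.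

This pair's own difference changes by 1.4 kcal/mol between the two settings, within the rule's 1.8 kcal/mol; at B3LYP-D3(BJ)/def2-SVP as at ωB97M-V/def2-TZVP, the lower reaction energy belongs to the propyl member.

How often such an estimate holds was counted on some computed cases of the class; for further cases it may hold less often.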